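Look at the reaction on the board: `C/[CH:1]=[NH+:3]\[C-:4](N)O.C[CH2:8]C>>C[CH2:1][NH:3][C:4](N)(O)[CH:8](C)C`. What strikes you at a glance? The forecaster reasoned that the alkane was the difficulty, an entirely unactivated molecule.

Partner A is `C/[CH:1]=[NH+:3]\[C-:4](N)O`, which bears C1, N3 and C4, and partner B is `C[CH2:8]C`, which bears H8 and C8. Now read the drawing with me. C1 is double-bonded to N3, N3 is joined to C4, and C4 carries an amino group and a hydroxyl group. N3 bears the plus charge and C4 the minus charge, and the product is neutral. C4-C8 forms, C1-H8 forms and C8-H8 breaks, so H8 travels from C8 to C1 and C8 ends up bonded to C4.

What would this cost, if all you had was the drawing? The forecaster reasoned that breaking a secondary carbon-hydrogen bond should demand considerable distortion of partner B. It reasoned that a carbon as the receiver of the hydrogen would add to that demand. Partner A was thought to be a high-energy, reactive species, and that should keep the barrier down. The forecaster expected the barrier to stay a real obstacle all the same.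

And where should the saddle point sit on the path? The forecaster reasoned that the step would run strongly downhill, so the transition state should not be late. It reasoned that a hydrogen passing from an alkane to a carbon would need to be well on its way. The forecaster concluded that the transition state would be central. It expected a stretched C8-H8 at that point, and it expected C1-H8 to be somewhat longer.

Now leave the drawing and turn to the calculation: what follows is electronic energy at ωB97M-V/def2-TZVP on geometries from B3LYP-D3(BJ)/def2-SVP in the gas phase wherever nothing else is named, with each barrier counted from the separated molecules.

What does the climb consist of? You can split it into the price of deforming each partner and the attraction between them. Partner A brings an electronic distortion energy of partner A of 19.5 kcal/mol at B3LYP-D3(BJ)/def2-SVP in the gas phase. Partner B brings an electronic distortion energy of partner B of 35.3 kcal/mol at B3LYP-D3(BJ)/def2-SVP in the gas phase. Against these two stands an electronic interaction energy of -32.5 kcal/mol between the two distorted partners at the transition state at B3LYP-D3(BJ)/def2-SVP in the gas phase. The 19.5 kcal/mol of electronic energy to distort partner A, the 35.3 kcal/mol of electronic energy to distort partner B and the electronic interaction energy of -32.5 kcal/mol between them add up to the barrier of 22.3 kcal/mol in electronic energy above the separated molecules at B3LYP-D3(BJ)/def2-SVP in the gas phase. And the figure for the convention you have just heard? It is a 25.6 kcal/mol barrier in electronic energy above the separated molecules at ωB97M-V/def2-TZVP//B3LYP-D3(BJ)/def2-SVP in the gas phase. The blind forecast of 32.0 kcal/mol for the barrier in electronic energy above the separated molecules at ωB97M-V/def2-TZVP//B3LYP-D3(BJ)/def2-SVP in the gas phase came out 6.4 kcal/mol too high.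

Now walk through the geometry of the saddle point, one bond at a time. Begin with the bond that H8 is moving into: the optimised structure has a C1-H8 distance of 1.37 Å at the transition state. The forecast of 1.42 Å for C1-H8 came out 0.05 Å too long, which counts as a hit. At the close of the path you find a C1-H8 distance of 1.11 Å at the product end of the path. Next comes the bond that H8 is moving out of, with a C8-H8 distance of 1.10 Å at the reactant end of the path and a C8-H8 distance of 1.47 Å at the transition state. The forecast of 1.35 Å for C8-H8 came out 0.12 Å too short. Set the two side by side on the board: C1-H8 at the transition state, 1.37 Å, is shorter than C8-H8, 1.47 Å. The forecast that C1-H8 would be the longer of the two does not hold. What about the carbon-carbon bond? Its partners stand at a C4-C8 distance of 2.78 Å at the transition state, and the close of the path brings a C4-C8 distance of 1.56 Å at the product end of the path.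

Lengths are one way of looking at the saddle point; electrons are another. Here is the convention for those: by bond order is meant the Wiberg bond order in the IAO basis, by charge the IAO charge, at B3LYP-D3(BJ)/def2-SVP. Which way does the charge run between the partners? Partner A has given up 0.24 e of charge at the transition state, and partner B has taken up 0.24 e of charge at the transition state. Look at the frontier orbitals next to that. Partner A has the HOMO of partner A at -3.6 eV at B3LYP-D3(BJ)/def2-SVP and the LUMO of partner A at 0.3 eV at B3LYP-D3(BJ)/def2-SVP. Partner B has the HOMO of partner B at -8.9 eV at B3LYP-D3(BJ)/def2-SVP and the LUMO of partner B at 1.6 eV at B3LYP-D3(BJ)/def2-SVP. The gap from the HOMO of partner A to the LUMO of partner B at B3LYP-D3(BJ)/def2-SVP, 5.2 eV, is smaller than the gap from the HOMO of partner B to the LUMO of partner A at B3LYP-D3(BJ)/def2-SVP, 9.2 eV.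

How far have the bonds come by this point? Read the three bond orders in turn: the calculation has a bond order of 0.50 for C1-H8 at the transition state, a bond order of 0.44 for C8-H8 and a bond order of 0.18 for C4-C8. The link between C4 and N3 also takes part, with a bond order of 1.30 for C4-N3. Put those on a scale from reactant to product. C1-H8 has covered 53% of the way to its product bond order. C8-H8 has covered 53% of the way to its product bond order. C4-C8 has covered 19% of the way to its product bond order. At the transition state, C4-C8 is less advanced than C1-H8, and along the path C1-H8 and C8-H8 change together. Along the path the bonds change in one stage. The three forming and breaking bonds have made 42% of their change in bond order on average at the transition state. So where on the path are we? The blind forecast that the transition state would be central holds: the saddle point is central.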